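Question: given only the structures of `C=NC` and `[H]/N=C(/C)N` and the product `[H]/N=C(/C)N(C)CN`, how high is the barrier of this step, and what does its transition state look like?

The forecaster pictured a four-centre exchange in which the amino group would be handed from the amidine carbon to the imine carbon. It reasoned that the imine nitrogen would take the vacated place on the amidine carbon. The forecaster judged that the groups involved would give only limited help. It thought that the amino nitrogen should be a reasonable nucleophile, and that the unsubstituted imine carbon should be an open electrophile. The forecaster argued that the imine nitrogen could use its lone pair on the amidine carbon. It also held that the geometry of so small a ring would be cramped, and that the amidine carbon would have to take on a partly tetrahedral arrangement. The forecaster concluded that such a substitution should be costly, and it guessed the barrier on those grounds. On the position of the transition state, the forecaster assumed that the amidine conjugation would be conserved, so that the two sides should be roughly balanced in energy. The forecaster inferred that the saddle point should therefore be central. For the geometry it expected the new bond from the amino nitrogen to the imine carbon to be close to made, and it expected the old bond from that nitrogen to the amidine carbon to be clearly stretched.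

What the drawn structures themselves show is this. In the labelled reaction `C[N:1]=[CH2:7].[H]/N=[C:2](/C)[NH2:9]>>[H]/N=[C:2](/C)[N:1](C)[CH2:7][NH2:9]`, C7-N9 forms and N1-C2 forms, while C2-N9 breaks. C7-N1 is a double bond in the imine and drops to a single bond in the product. The four atoms N1, C2, N9 and C7 make up the ring of the transition state, and the product side is one molecule.

Now the geometry of that ring. At the saddle point the calculation gives lengths of 1.64 Å for C7-N9 and 2.03 Å for N1-C2 and 1.60 Å for C2-N9 at the transition state. For the two bonds to the amidine carbon, C2-N9 at the transition state, 1.60 Å, is shorter than N1-C2, 2.03 Å. A word on definitions belongs here: by bond order is meant the Wiberg bond order in the IAO basis, by charge the IAO charge, at B3LYP-D3(BJ)/def2-SVP on the data set's geometries. For the imine bond the calculation gives C7-N1 with a bond order of 1.22 at the transition state. On how far each of the other three has come: C7-N9 has made 70% of its change in bond order, N1-C2 has made 31% of its change in bond order, and C2-N9 has made 34% of its change in bond order. As an average, the three forming and breaking bonds have made 45% of their change in bond order on average. On the charges of the ring, the calculation gives -0.46 e on N1 and 0.29 e on C2.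

The energies need their convention: the level is B3LYP-D3/TZVP in the gas phase and the energies are given in electronic energy, unless something else is named; a barrier is counted from the separate reactants, each as the data set optimised it on its own. The energies are the RGD1 data set's own, at B3LYP-D3/TZVP; the set assigned the saddle point to this reaction with a trained classifier and reports no path followed from it at a DFT level; bond orders and charges are ours, at B3LYP-D3(BJ)/def2-SVP on the data set's geometries. For the forward direction the calculation gives a barrier of 53.5 kcal/mol in electronic energy at B3LYP-D3/TZVP in the gas phase (above the separate reactants, each as the data set optimised it on its own). Between the two sides it gives a reaction energy of -10.4 kcal/mol in electronic energy at B3LYP-D3/TZVP in the gas phase (between the molecules of the two sides, each as the data set optimised it on its own). At this level, counting from the separate reactants, the calculation finds the step more downhill than the rough balance that was forecast. For the way back it gives a reverse barrier of 63.9 kcal/mol in electronic energy at B3LYP-D3/TZVP in the gas phase (above the product as the data set optimised it on its own).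

The verdicts come item by item. On the barrier: the blind forecast of 38.0 kcal/mol for the barrier in electronic energy at B3LYP-D3/TZVP in the gas phase (above the separate reactants, each as the data set optimised it on its own) came out 15.5 kcal/mol too low. On the position of the saddle point: the blind forecast that the transition state would be central holds: the saddle point is central. On the forming bond at the amino nitrogen: the blind forecast of 1.75 Å for C7-N9 at the transition state came out 0.11 Å too long, which counts as a hit. On the breaking bond at the same nitrogen: the forecast of 2.05 Å for C2-N9 came out 0.45 Å too long.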